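`CS[CH:6]=[C:3]=O.CS[CH:5]=[C:4]=O`

The forecaster's first thought on seeing these structures was that the two molecules should meet crossed, with the nucleophilic terminal carbon of one attacking the electrophilic central carbon of the other and the second new bond trailing behind.

As drawn, from left to right, this step is a [2+2] cycloaddition of two ketenes to a cyclobutane-1,3-dione.

Partner A is `CSC=C=O`, which bears C3 and C6, and partner B is `CSC=C=O`, which bears C4 and C5.

Let us put the atoms on the board and take this slowly. The product as drawn is a four-membered ring carrying two carbonyl groups and two methylthio groups. The carbonyl carbons are C3 and C4, and the methylthio groups sit on C5 and C6. Two bonds form, C6-C4 and C3-C5, and C6-C3 and C5-C4 each drop to a single bond.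

Now back to the forecaster's line of thought, which begins at the sulfur atoms. The forecaster reasoned that sulfur would make C5 and C6 more nucleophilic and C3 and C4 somewhat less electrophilic, though the first of these is probably mistaken, as C5 and C6 owe their nucleophilicity to the ketene oxygen. The forecaster also expected sulfur to steady the partial positive charge once the first new bond forms, mistakenly placing that charge beside sulfur when it belongs on the attacking ketene's carbonyl carbon, with a now saturated carbon in between. The forecaster judged that the methylthio groups would lower the barrier, and that closing a four-membered ring and twisting each ketene would keep it up.

The geometry comes next on the board. The forecaster assumed that one new bond would be well on its way and that the other would be only loosely engaged. The forecaster reasoned that with identical molecules either bond could lead, and it assumed that C3-C5 would be the shorter. The forecaster concluded that one bond nearly made, the other still distant and a product not strongly downhill would place the transition state centrally along the path.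

Now we turn to the calculation, with one convention to fix on the board: barriers are counted from the separated molecules; unless something else is named they are given in electronic energy, in the gas phase, at ωB97M-V/def2-TZVP//B3LYP-D3(BJ)/def2-SVP. We look at the frontier orbitals of the two partners: the gap from the HOMO of partner A to the LUMO of partner B at B3LYP-D3(BJ)/def2-SVP, 5.1 eV, and the gap from the HOMO of partner B to the LUMO of partner A at B3LYP-D3(BJ)/def2-SVP, 5.1 eV, are about the same.

Then comes the bookkeeping of the saddle point: the 9.5 kcal/mol of electronic energy to distort partner A, the 24.6 kcal/mol of electronic energy to distort partner B and the electronic interaction energy of -20.6 kcal/mol between them add up to the barrier of 13.5 kcal/mol in electronic energy above the separated molecules at B3LYP-D3(BJ)/def2-SVP in the gas phase. From one side of the arrow to the other, the calculation has a -23.8 kcal/mol reaction energy in electronic energy between the separate, relaxed molecules of the two sides at ωB97M-V/def2-TZVP//B3LYP-D3(BJ)/def2-SVP in the gas phase. The climb itself comes out as a barrier in electronic energy above the separated molecules at ωB97M-V/def2-TZVP//B3LYP-D3(BJ)/def2-SVP in the gas phase that comes to 19.4 kcal/mol. The blind forecast of 25.0 kcal/mol for the barrier in electronic energy above the separated molecules at ωB97M-V/def2-TZVP//B3LYP-D3(BJ)/def2-SVP in the gas phase came out 5.6 kcal/mol too high.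

We move on to the two new bonds at the saddle point. The optimised structure has C6-C4 at 1.80 Å at the transition state. The forecast of 2.50 Å for C6-C4 came out 0.70 Å too long. The partner bond in the ring stands at C3-C5 at 2.73 Å. The forecast of 1.98 Å for C3-C5 came out 0.75 Å too short. The finished ring has C6-C4 at 1.54 Å at the product end of the path and C3-C5 at 1.55 Å.

How far have the bonds come? Here we need the convention for these quantities: the charges are IAO charges and the bond orders are of Wiberg's kind, in the IAO basis, at B3LYP-D3(BJ)/def2-SVP. Between the partners, partner A has given up 0.34 e of charge at the transition state, and partner B has taken up 0.34 e of charge at the transition state. At the saddle point the two new bonds show a bond order of 0.58 for C6-C4 at the transition state and a bond order of 0.09 for C3-C5. Alongside them stand a bond order of 1.28 for C6-C3 and a bond order of 1.47 for C5-C4. As for progress, C6-C4 stands at 61% of its change in bond order, and C3-C5 stands at 10% of its change in bond order. On average the two forming bonds stand at 36% of their change in bond order. The blind forecast that the transition state would be central does not hold: the transition state is early.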